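A: In `O=C(N1C(C=CCC1)=O)/[CH:9]=[CH:8]/c1nc(c(/C=C/C(N2C(=O)C=CCC2)=O)nc1C)C.o1[cH:3][cH:2][cH:6][cH:5]1>>C(N1CCC=CC1=O)(=O)/C=C/c1nc(C)c([C@H:8]2[C@H:5]3O[C@@H:3]([C@@H:9]2C(N2CCC=CC2=O)=O)[CH:2]=[CH:6]3)nc1C`, which bonds change, and how high is the barrier?

B: Let us read the drawing before anything else. C8 bears the six-membered ring with two nitrogen atoms and two methyl groups. C9 bears a carbonyl group, and the nitrogen on that carbonyl belongs to a second six-membered ring, which holds one more carbonyl group and a carbon-carbon double bond. C8 and C9 are joined by a double bond. The ring bearing C8 also has a second, identical arm, and that arm appears unchanged in the product. In the furan, C5 and C3 are the two carbons bonded to the ring oxygen, and each carries one hydrogen. C6 and C2 lie between them.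

Now compare the two sides. C8-C5 and C9-C3 form. C8-C9 falls to a single bond, as do C5-C6 and C2-C3, and C6-C2 turns into a double bond. The ring oxygen stays bonded to C5 and C3 in the product.

The reaction is a Diels-Alder reaction.

What is open? How long are C8-C5 and C9-C3 at the saddle point, and does one stand apart from the other? How much double-bond character remains in C8-C9? Which partner gives charge, and which receives it? How high does the barrier lie, and where does the step finish? Both energies and geometries are those of a neural network potential, OrbMol v2. The potential aims to copy ωB97M-V/def2-TZVPD. Geometries and energies both carry a correction from a small network trained on similar steps at the potential's target DFT level.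

Take the lengths of the two new bonds. C8-C5 in the transition state, 2.09 Å, and C9-C3, 2.12 Å, are about the same. For scale, the finished molecule has C8-C5 at 1.57 Å at the path's end and C9-C3 measuring 1.57 Å at the path's product end.

Now for the character of the bonds. GFN2-xTB gave charges and Wiberg bond orders. The two new bonds show a C8-C5 bond order of 0.37 at the saddle point and a C9-C3 bond order of 0.35. The double bond of the substrate shows a C8-C9 bond order of 1.38. Around the furan ring, the computation shows a C5-C6 bond order of 1.30, a C6-C2 bond order of 1.56 and a C2-C3 bond order of 1.29.

Between the partners, the furan has given up electron density at the transition state, and the substrate has taken up electron density at the saddle point.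

That leaves the energy. Counting starts at the isolated molecules, with gas-phase electronic energy. This step has an 18.0 kcal/mol barrier. For the two sides, the calculation finds a reaction energy of -11.6 kcal/mol between the separated, relaxed molecules of the two sides. One starting conformer stands behind the barrier. The carbonyl group on the alkene lies under the diene (endo), and the other approach is not told here.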